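In `C[C:4](C)=[N+:5]=[N-:2].Clc1ccccc1C[C:3]#[CH:1]>>C[C:4]1(C)[N:5]=[N:2][C:3](Cc2ccccc2Cl)=[CH:1]1` the bonds to be made are C4-C1 and N2-C3. C4 is the diazo carbon with its two methyl groups, and C1 is the terminal carbon of the alkyne. N2 is the end nitrogen of the diazo group, and C3 is the inner alkyne carbon, which carries the methylene link to the chlorinated benzene ring. The drawing shows no bond that breaks outright. C4-N5 drops to a single bond and C1-C3 drops to a double bond. The atoms C4, N5, N2, C3 and C1 make up the five-membered ring of the product.

The step drawn here, read from left to right, is a 1,3-dipolar cycloaddition of a diazo compound to an alkyne.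

Where does the structure of the barrier top come from? The saddle point and the minima on both sides were optimised at B3LYP-D3(BJ)/def2-SVP in the gas phase, and at the saddle point the reacting atoms form a ring of five atoms. Every other level in this text is a single point on those geometries.

How high is the barrier at the level of the geometries themselves? Unless the sentence names something else, read every energy as electronic energy at B3LYP-D3(BJ)/def2-SVP in the gas phase and every barrier as measured from the separated molecules. The calculation gives a barrier of 9.6 kcal/mol above the separated molecules, in electronic energy at B3LYP-D3(BJ)/def2-SVP in the gas phase. For the whole step there is a reaction energy of -57.7 kcal/mol between the separate, relaxed molecules of the two sides, in electronic energy at B3LYP-D3(BJ)/def2-SVP in the gas phase.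

What does B3LYP-D3(BJ)/6-31G(d) give for this saddle point? Here the step has a barrier of 8.6 kcal/mol above the separated molecules, in electronic energy at B3LYP-D3(BJ)/6-31G(d)//B3LYP-D3(BJ)/def2-SVP in the gas phase, along with a reaction energy of -61.0 kcal/mol between the separate, relaxed molecules of the two sides, in electronic energy at B3LYP-D3(BJ)/6-31G(d)//B3LYP-D3(BJ)/def2-SVP in the gas phase. From B3LYP-D3(BJ)/def2-SVP to B3LYP-D3(BJ)/6-31G(d)//B3LYP-D3(BJ)/def2-SVP the barrier, counted from the separated molecules, moves by 1.0 kcal/mol: the two values count as about the same; both barriers are in electronic energy in the gas phase.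

What of PBE0-D3(BJ)/def2-SVP? On the same structures the step has a barrier of 9.4 kcal/mol above the separated molecules, in electronic energy at PBE0-D3(BJ)/def2-SVP//B3LYP-D3(BJ)/def2-SVP in the gas phase, along with a reaction energy of -66.0 kcal/mol between the separate, relaxed molecules of the two sides, in electronic energy at PBE0-D3(BJ)/def2-SVP//B3LYP-D3(BJ)/def2-SVP in the gas phase. From B3LYP-D3(BJ)/def2-SVP to PBE0-D3(BJ)/def2-SVP//B3LYP-D3(BJ)/def2-SVP the barrier, counted from the separated molecules, moves by 0.2 kcal/mol: the two values count as about the same; both barriers are in electronic energy in the gas phase.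

Which values belong to ωB97M-V/def2-TZVP? This single point yields a barrier of 12.5 kcal/mol above the separated molecules, in electronic energy at ωB97M-V/def2-TZVP//B3LYP-D3(BJ)/def2-SVP in the gas phase, along with a reaction energy of -61.4 kcal/mol between the separate, relaxed molecules of the two sides, in electronic energy at ωB97M-V/def2-TZVP//B3LYP-D3(BJ)/def2-SVP in the gas phase. From B3LYP-D3(BJ)/def2-SVP to ωB97M-V/def2-TZVP//B3LYP-D3(BJ)/def2-SVP the barrier, counted from the separated molecules, rises by 2.9 kcal/mol; both barriers are in electronic energy in the gas phase.

And ωB97X-D/def2-TZVP, the remaining level? Its single point yields a barrier of 15.0 kcal/mol above the separated molecules, in electronic energy at ωB97X-D/def2-TZVP//B3LYP-D3(BJ)/def2-SVP in the gas phase, along with a reaction energy of -59.2 kcal/mol between the separate, relaxed molecules of the two sides, in electronic energy at ωB97X-D/def2-TZVP//B3LYP-D3(BJ)/def2-SVP in the gas phase. From B3LYP-D3(BJ)/def2-SVP to ωB97X-D/def2-TZVP//B3LYP-D3(BJ)/def2-SVP the barrier, counted from the separated molecules, rises by 5.4 kcal/mol; both barriers are in electronic energy in the gas phase.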